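`COC(=O)[C:1]([C:8](C1CCC1)=[CH2:6])=[N+:3]=[N-:5]`

The carbon C1 carries a methyl ester group and the diazo unit, and it is bonded to C8. In the diazo unit the inner nitrogen N3 is bonded to C1 and bears the formal positive charge, while the terminal nitrogen N5 bears the formal negative charge. The neighbour C8 holds a cyclobutyl group and is joined by a double bond to the methylene end C6. The molecule has no ring apart from the cyclobutyl group. The atoms C6, C8, C1, N3 and N5 form an open chain, with C6 and N5 as its two ends. The reaction as drawn is `COC(=O)[C:1]([C:8](C1CCC1)=[CH2:6])=[N+:3]=[N-:5]>>COC(=O)[C:1]1=[C:8](C2CCC2)[CH2:6][N:5]=[N:3]1`. The step drawn here, read from left to right, is a 1,5-electrocyclisation of a vinyldiazo compound to a 3H-pyrazole.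

Both sides hold the same atoms, so this is a rearrangement of one molecule with nothing lost or gained. Reading the two sides against each other, C6-N5 forms and closes the chain into a ring. C8-C1 rises to a double bond, and C6-C8 and C1-N3 each drop to a single bond. The product holds a five-membered ring with two neighbouring nitrogens in it. The ester group stays on C1 and the cyclobutyl group stays on C8. C6 becomes a ring methylene between C8 and N5.

Two conventions come in here. Unless something else is named, an energy here is an electronic energy at B3LYP-D3(BJ)/def2-SVP in the gas phase, and a barrier is counted from the minimum at the reactant end of the path. Also, the bond orders are of Wiberg's kind, in the IAO basis. The bond to look at is C6-N5, the one present on the product side alone. At 4% of the stretch of the path in which the bonds change the electronic energy at B3LYP-D3(BJ)/def2-SVP in the gas phase is 14.8 kcal/mol above the minimum at the reactant end of the path, with C6-N5 at 2.55 Å (bond order 0.11).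

How high is the saddle point that the reactant has to cross? The calculation gives a 26.1 kcal/mol barrier in electronic energy above the minimum at the reactant end of the path at B3LYP-D3(BJ)/def2-SVP in the gas phase. Beside it stands a 27.5 kcal/mol barrier in electronic energy above the minimum at the reactant end of the path at ωB97M-V/def2-TZVP//B3LYP-D3(BJ)/def2-SVP in the gas phase.

How many stages does the path have? The path has a single stage.

Where does the transition state lie? The transition state lies at 45% of the stretch of the path in which the bonds change. Judged by how far the bond changes have come, the transition state is central. Back to C6 and N5: at 45% of the stretch of the path in which the bonds change the electronic energy at B3LYP-D3(BJ)/def2-SVP in the gas phase is 26.1 kcal/mol above the minimum at the reactant end of the path, with C6-N5 at 2.15 Å (bond order 0.46).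

The point at 45% of that stretch is not the path's end: its energy stands 30.3 kcal/mol above the minimum at the product end of the path. The step comes with a reaction energy of -4.2 kcal/mol in electronic energy between the minima at the two ends of the path at B3LYP-D3(BJ)/def2-SVP in the gas phase.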